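`C/[CH:5]=[CH:3]/[CH:8]=[CH2:2].O=[N+]([O-])[CH:6]=[CH2:1]`

Notes to self on the pentadiene plus nitroethene cycloaddition. The reacting atoms form a ring of six atoms at the transition state: C5, C3, C8 and C2 from the diene `C/[CH:5]=[CH:3]/[CH:8]=[CH2:2]`, and C6 and C1 from the alkene `O=[N+]([O-])[CH:6]=[CH2:1]`. C5 carries the methyl group, C2 is the plain methylene end of the diene. C6 carries the nitro group, C1 is the methylene end of the alkene.

The fork has two levels. One is which end meets which. On the two meta paths the bonds C2-C6 and C5-C1 form, and the methyl and nitro groups end up on ring carbons with C1 between them, as in `C[C@H:5]1[CH:3]=[CH:8][CH2:2][C@H:6]([N+](=O)[O-])[CH2:1]1`. On the two ortho paths the bonds C2-C1 and C5-C6 form, and the two groups sit on neighbouring ring carbons, as in `C[C@@H:5]1[CH:3]=[CH:8][CH2:2][CH2:1][C@@H:6]1[N+](=O)[O-]`. The other level is the shape of the transition state, endo or exo, which fixes the relative configuration at C5 and C6. That gives four paths: exo meta, endo meta, endo ortho, exo ortho. The rest of the bookkeeping is common to them. C8-C3 rises to a double bond. C2-C8 and C3-C5 each go to a single bond, and so does the alkene bond between C1 and C6.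

Questions to carry along. How far have the two new bonds come at each saddle point? How evenly do they share the work? How high is each barrier from the common zero, and how do the four products compare in energy?

A convention before the progress numbers: bond orders are Wiberg bond orders in the IAO basis, at B3LYP-D3(BJ)/def2-SVP.

Exo meta path: C2-C6 has made 27% of its change in bond order at the transition state of the exo meta path, and C5-C1 has made 40% of its change in bond order. For the pair, on average the two forming bonds stand at 33% of their change in bond order.

Endo meta path: C2-C6 has made 26% of its change in bond order at the transition state of the endo meta path, and C5-C1 has made 39% of its change in bond order. For the pair, on average the two forming bonds stand at 33% of their change in bond order.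

Endo ortho path: C2-C1 has made 46% of its change in bond order at the transition state of the endo ortho path, and C5-C6 has made 20% of its change in bond order. The calculation finds that C2-C1 is further along than C5-C6 at the transition state of the endo ortho path. Here too on average the two forming bonds stand at 33% of their change in bond order at the transition state of the endo ortho path.

Exo ortho path: C2-C1 has made 45% of its change in bond order at the transition state of the exo ortho path, and C5-C6 has made 21% of its change in bond order. As for the sequence, at the transition state of the exo ortho path, C2-C1 is further along than C5-C6. For the pair, on average the two forming bonds stand at 33% of their change in bond order at the transition state of the exo ortho path.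

On where the saddle points lie along the way, the transition state is early in all four paths. One index covers the question of evenness, and the four paths line up in rising order of the synchronicity at the transition state: the endo ortho path, 0.60, and the exo ortho path, 0.64, about the same; the exo meta path, 0.80, and the endo meta path, 0.81, about the same.

Now the energies. The convention: barriers are counted from the separated molecules; unless something else is named they are given in electronic energy, in the gas phase, at ωB97M-V/def2-TZVP//B3LYP-D3(BJ)/def2-SVP. The four barriers come out in rising order of the barrier in electronic energy above the separated molecules at ωB97M-V/def2-TZVP//B3LYP-D3(BJ)/def2-SVP in the gas phase: the exo ortho path, 13.6 kcal/mol, and the endo ortho path, 14.0 kcal/mol, about the same; the endo meta path, 15.2 kcal/mol, and the exo meta path, 15.6 kcal/mol, about the same. The spread is a range of 2.0 kcal/mol between the lowest and the highest value of the barrier in electronic energy above the separated molecules at ωB97M-V/def2-TZVP//B3LYP-D3(BJ)/def2-SVP in the gas phase in the series. Across the regiochemical fork with the exo shape kept, the barrier in electronic energy above the separated molecules at ωB97M-V/def2-TZVP//B3LYP-D3(BJ)/def2-SVP in the gas phase of the exo ortho path lies 2.0 kcal/mol below that of the exo meta path. Against the other meta route, the barrier in electronic energy above the separated molecules at ωB97M-V/def2-TZVP//B3LYP-D3(BJ)/def2-SVP in the gas phase of the endo meta path lies 1.6 kcal/mol above that of the exo ortho path.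

What about the product side? The four cyclohexenes stand in rising order of the reaction energy in electronic energy between the separate, relaxed molecules of the two sides at ωB97M-V/def2-TZVP//B3LYP-D3(BJ)/def2-SVP in the gas phase: the exo ortho path, -50.2 kcal/mol, and the endo meta path, -49.7 kcal/mol, and the endo ortho path, -49.5 kcal/mol, and the exo meta path, -49.2 kcal/mol, about the same.

A check for later is how the barriers look at the level of the geometries themselves. The exo meta saddle point has an 8.8 kcal/mol barrier in electronic energy above the separated molecules at B3LYP-D3(BJ)/def2-SVP in the gas phase on the exo meta path. The endo meta one has an 8.4 kcal/mol barrier in electronic energy above the separated molecules at B3LYP-D3(BJ)/def2-SVP in the gas phase on the endo meta path. The endo ortho one has a 5.7 kcal/mol barrier in electronic energy above the separated molecules at B3LYP-D3(BJ)/def2-SVP in the gas phase on the endo ortho path. The exo ortho one has a 5.3 kcal/mol barrier in electronic energy above the separated molecules at B3LYP-D3(BJ)/def2-SVP in the gas phase on the exo ortho path.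

Back to the two ortho routes, which make the same two bonds and differ in the endo or exo shape: the barrier in electronic energy above the separated molecules at ωB97M-V/def2-TZVP//B3LYP-D3(BJ)/def2-SVP in the gas phase of the exo ortho path and that of the endo ortho path lie 0.4 kcal/mol apart, which counts as about the same. The verdict to write down: the exo ortho path and the endo ortho path lie too close to name a winner.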